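For the rearrangement `[H]/[N:7]=[C:3](\C)[O:5][CH2:8]C>>C[C:3]([NH:7][CH2:8]C)=[O:5]`, how high is the barrier above the reactant, and which of the two bonds at C8 is further along at the transition state? Give the answer in the following convention. The energies are electronic energies at B3LYP-D3/TZVP in the gas phase, each side as the set optimised it: the energies and the saddle point come from the RGD1 data set, which assigned the saddle point to this reaction with a trained classifier and reports no path followed from it at a DFT level. Ours are the bond orders (Wiberg, IAO basis) and the IAO charges, at B3LYP-D3(BJ)/def2-SVP on the set's geometries.

Read the drawn structures side by side. In the reactant the ethyl group is attached through C8 to O5, and O5 is bonded to C3, which carries a methyl group and a double bond to N7. In the product C8 is bonded to N7, and C3 has a double bond to O5. One bond forms, C8-N7, and one bond breaks, C8-O5. C3-O5 rises to a double bond, and C3-N7 drops to a single bond. The reacting atoms C8, O5, C3 and N7 form a ring of four atoms at the transition state.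

How does C8 sit between its two partners there? The optimised saddle point has lengths of 2.24 Å for C8-N7 and 2.16 Å for C8-O5 at the transition state. How far has each bond changed? In bond order, C8-N7 stands at 39% of its change in bond order, and C8-O5 stands at 61% of its change in bond order. On the comparison asked for: C8-O5 is further along than C8-N7 at the transition state.

How high is the saddle point? The calculation finds a barrier above the reactant that comes to 48.9 kcal/mol. How do the two sides compare in energy? The step has a reaction energy of -19.8 kcal/mol. The back reaction faces a reverse barrier above the product that comes to 68.7 kcal/mol.

The answer: a barrier of 48.9 kcal/mol above the reactant at B3LYP-D3/TZVP; C8-O5 further along than C8-N7 at the transition state.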